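`CO[C:6](=[CH2:8])[O:4][CH2:1]/[CH:7]=[CH:3]/c1cccc([N+](=O)[O-])c1`

Student: How high is the barrier of this rearrangement, and how far does the number differ from one level of theory to another?

Tutor: Begin with the ring of six atoms in which the bonds change at the saddle point: C3, C7, C1, O4, C6 and C8, in the reaction `CO[C:6](=[CH2:8])[O:4][CH2:1]/[CH:7]=[CH:3]/c1cccc([N+](=O)[O-])c1>>CO[C:6]([CH2:8][C@@H:3](c1cccc([N+](=O)[O-])c1)[CH:7]=[CH2:1])=[O:4]`. Read the left side of the drawing along that chain of atoms. C8 is a methylene end, double-bonded to C6. C6 also carries a methoxy group and O4. O4 is joined to C1, and C1 to C7. C7 is double-bonded to C3, and C3 carries a benzene ring with a nitro group.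

Now look at what the right side demands. C8-C3 forms, joining the two ends of the chain. O4-C1 breaks. C6-O4 rises to a double bond, and C1-C7 rises to a double bond. C8-C6 drops to a single bond, and C7-C3 drops to a single bond. All of this happens in the same step. The step drawn here, read from left to right, is a Claisen-type [3,3]-sigmatropic rearrangement of an allyl vinyl or allyl aryl ether, sulfide or amine. At the saddle point, the six atoms lie in a chair.

The saddle point and the minima on both sides were optimised at B3LYP-D3(BJ)/def2-SVP. Every other level you will meet here is a single point on those structures. So there are two questions for each level. How high is the barrier, and what is the reaction energy? For each of the other levels, there is a third: how large is the shift against the geometry's own level?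

Start with the level of the geometry. Note the convention: what follows is electronic energy at B3LYP-D3(BJ)/def2-SVP in the gas phase, with each barrier counted from the reactant at its lowest located minimum, wherever nothing else is named. The calculation gives this step a 20.0 kcal/mol barrier at B3LYP-D3(BJ)/def2-SVP in the gas phase, in electronic energy, above the reactant at its lowest located minimum. Between its two ends, the step has a reaction energy of -30.2 kcal/mol at B3LYP-D3(BJ)/def2-SVP in the gas phase, in electronic energy, between the reactant and the product, each at its lowest located minimum.

Take M06-2X/6-31G(d) next. Here the step has a 26.2 kcal/mol barrier at M06-2X/6-31G(d)//B3LYP-D3(BJ)/def2-SVP in the gas phase, in electronic energy, above the reactant at its lowest located minimum. Beside it stands a reaction energy of -30.6 kcal/mol at M06-2X/6-31G(d)//B3LYP-D3(BJ)/def2-SVP in the gas phase, in electronic energy, between the reactant and the product, each at its lowest located minimum. As for the shift, with B3LYP-D3(BJ)/def2-SVP as the reference, M06-2X/6-31G(d)//B3LYP-D3(BJ)/def2-SVP gives a barrier, counted from the reactant at its lowest located minimum, that is 6.2 kcal/mol higher, in electronic energy in the gas phase.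

Now turn to the two range-separated names, beginning with ωB97X-D/6-311+G(d,p). For the same step, this single point yields a 24.0 kcal/mol barrier at ωB97X-D/6-311+G(d,p)//B3LYP-D3(BJ)/def2-SVP in the gas phase, in electronic energy, above the reactant at its lowest located minimum. The energy between the two ends comes out as a reaction energy of -35.4 kcal/mol at ωB97X-D/6-311+G(d,p)//B3LYP-D3(BJ)/def2-SVP in the gas phase, in electronic energy, between the reactant and the product, each at its lowest located minimum. Against the reference, with B3LYP-D3(BJ)/def2-SVP as the reference, ωB97X-D/6-311+G(d,p)//B3LYP-D3(BJ)/def2-SVP gives a barrier, counted from the reactant at its lowest located minimum, that is 4.0 kcal/mol higher, in electronic energy in the gas phase.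

Then comes ωB97M-V/def2-TZVP. On those structures the step shows a 25.2 kcal/mol barrier at ωB97M-V/def2-TZVP//B3LYP-D3(BJ)/def2-SVP in the gas phase, in electronic energy, above the reactant at its lowest located minimum. Its counterpart for the whole step is a reaction energy of -33.3 kcal/mol at ωB97M-V/def2-TZVP//B3LYP-D3(BJ)/def2-SVP in the gas phase, in electronic energy, between the reactant and the product, each at its lowest located minimum. The shift completes your answer: with B3LYP-D3(BJ)/def2-SVP as the reference, ωB97M-V/def2-TZVP//B3LYP-D3(BJ)/def2-SVP gives a barrier, counted from the reactant at its lowest located minimum, that is 5.2 kcal/mol higher, in electronic energy in the gas phase.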